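How high is the barrier of the step `Fc1ccc([C:3]#[N+:7][CH2-:4])cc1.c1coc([C:5]#[CH:2])n1>>Fc1ccc([C:3]2=[N:7][CH2:4][CH:2]=[C:5]2c2ncco2)cc1`, and what does its transition state look like?

The forecaster could see the two structures, the bonds that change, the level, the medium and what was asked, and it could see no number of the calculation. The step drawn here, read from left to right, is a 1,3-dipolar cycloaddition of a nitrile ylide to an alkyne. Partner A is `[CH2-:4][N+:7]#[C:3]c1ccc(F)cc1`, which bears C3, C4 and N7, and partner B is `[CH:2]#[C:5]c1ncco1`, which bears C2 and C5.

The drawing alone gives the following. In partner A, C3 carries the fluorinated aryl ring and is joined by a triple bond to N7, and N7 is joined to the methylene carbon C4. In partner B, C5 carries the oxazole ring and is joined by a triple bond to C2, the terminal alkyne carbon with its hydrogen. Two bonds form, C3-C5 and C4-C2. In the product, C3 is joined to N7 by a double bond, C5 is joined to C2 by a double bond, and C4 stays a methylene carbon bound to N7. The product is drawn with a new five-membered ring that holds one nitrogen atom.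

The forecaster reasoned that partner A was an electron-rich dipole and, probably mistakenly, that its nucleophilic character was concentrated at C4; in such a nitrile ylide the more nucleophilic end is usually the nitrile carbon, C3. It reasoned that the oxazole ring on C5 made the alkyne electron-poor and C2 the carbon to attack. The forecaster concluded that C4 should reach for C2. It expected C4-C2 to be well advanced at the transition state, and C3-C5 should lag well behind. The forecaster reasoned that C3-C5 joined two substituted carbons and drew on what it had taken for the less nucleophilic end of the dipole. For the height of the barrier, a small frontier-orbital gap should keep the electronic part small. The forecaster assumed that the main free-energy cost would come from bringing two molecules together and freezing their relative motion. The forecaster concluded that the barrier would be this cost plus the small electronic part. The forecaster judged the reaction strongly exergonic, so the transition state should come early.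

The answer starts with the height of the climb. Energies are given in free energy (low modes after Grimme, 1 M) at PBE0-D3(BJ)/def2-TZVP//B3LYP-D3(BJ)/def2-SVP in the gas phase, unless something else is named, and a barrier is counted from the separated molecules. For this step the calculation arrives at a barrier in free energy (low modes after Grimme, 1 M) above the separated molecules at PBE0-D3(BJ)/def2-TZVP//B3LYP-D3(BJ)/def2-SVP in the gas phase that comes to 13.5 kcal/mol. The blind forecast of 17.0 kcal/mol for the barrier in free energy (low modes after Grimme, 1 M) above the separated molecules at PBE0-D3(BJ)/def2-TZVP//B3LYP-D3(BJ)/def2-SVP in the gas phase came out 3.5 kcal/mol too high. The whole step comes with a -82.3 kcal/mol reaction energy in free energy (low modes after Grimme, 1 M) between the separate, relaxed molecules of the two sides at PBE0-D3(BJ)/def2-TZVP//B3LYP-D3(BJ)/def2-SVP in the gas phase. The path runs in one stage.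

The geometry of the saddle point is the next part of the answer. At the aryl-bearing end, the optimised structure has C3-C5 measuring 2.54 Å at the transition state. The forecast of 2.50 Å for C3-C5 came out 0.04 Å too short, which counts as a hit. At the methylene end, the computed structure has C4-C2 measuring 2.43 Å. The forecast of 2.15 Å for C4-C2 came out 0.28 Å too short. The closed ring has C3-C5 measuring 1.50 Å at the product end of the path and C4-C2 measuring 1.49 Å.

The frontier orbitals of the separate partners come next. The calculation places the HOMO of partner A at -5.5 eV at B3LYP-D3(BJ)/def2-SVP and the LUMO of partner B at -1.3 eV at B3LYP-D3(BJ)/def2-SVP. The opposite pairing has the HOMO of partner B at -6.8 eV at B3LYP-D3(BJ)/def2-SVP and the LUMO of partner A at -1.6 eV at B3LYP-D3(BJ)/def2-SVP. The gap from the HOMO of partner B to the LUMO of partner A at B3LYP-D3(BJ)/def2-SVP, 5.2 eV, is larger than the gap from the HOMO of partner A to the LUMO of partner B at B3LYP-D3(BJ)/def2-SVP, 4.2 eV.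

What remains is the electronic state of the saddle point. The charges are IAO charges and the bond orders are of Wiberg's kind, in the IAO basis, at B3LYP-D3(BJ)/def2-SVP. Between the partners, partner A has given up 0.16 e of charge at the transition state, and partner B has taken up 0.16 e of charge at the transition state. The new connections carry a C3-C5 bond order of 0.15 at the transition state and a C4-C2 bond order of 0.23. The bonds within the partners carry a C5-C2 bond order of 2.59 and a C4-N7 bond order of 1.45. C3-C5 stands at 14% of its change in bond order, and C4-C2 stands at 22% of its change in bond order. The structure also has a synchronicity of 0.80 at the transition state. The two forming bonds have made 18% of their change in bond order on average at the transition state. The blind forecast that the transition state would be early holds: the transition state is early.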